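Bonds to make and break in `CO[B:2](OC)[CH2:7]/[CH:6]=[CH:9]\C.FC(F)[CH:4]=[O:3]>>CO[B:2](OC)[O:3][C@H:4](C(F)F)[C@H:9](C)[CH:6]=[CH2:7]`: C9-C4 forms, B2-O3 forms, C7-B2 breaks. In the same step C6-C7 rises to a double bond, C9-C6 drops to a single bond and O3-C4 drops to a single bond. At the saddle point the reacting atoms make a ring of six atoms, a chair. The step drawn here, read from left to right, is an allylboration of an aldehyde.

Open points for these notes. How high is the barrier of this one saddle point? What happens to that number as I go from one kind of energy to the next? And where do I start counting: at the separated molecules, or at the complex they form?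

First the convention. Barriers are counted from the separated molecules; unless something else is named they are given in electronic energy, in the gas phase, at ωB97M-V/def2-TZVP//B3LYP-D3(BJ)/def2-SVP. On that footing the calculation gives a barrier of 3.0 kcal/mol in electronic energy above the separated molecules at ωB97M-V/def2-TZVP//B3LYP-D3(BJ)/def2-SVP in the gas phase.

Now the ladder of energies, one rung at a time, same saddle point throughout. Next comes a barrier of 4.6 kcal/mol in electronic energy with zero-point energy above the separated molecules at ωB97M-V/def2-TZVP//B3LYP-D3(BJ)/def2-SVP in the gas phase. The rung after that holds a barrier of 3.6 kcal/mol in enthalpy above the separated molecules at ωB97M-V/def2-TZVP//B3LYP-D3(BJ)/def2-SVP in the gas phase. Then I get to a barrier of 19.3 kcal/mol in free energy (harmonic, 1 atm) above the separated molecules at ωB97M-V/def2-TZVP//B3LYP-D3(BJ)/def2-SVP in the gas phase.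

Reminder on the low-mode treatment after Grimme: each vibration's entropy lies between that of a harmonic oscillator and that of a free rotor, the softer the vibration the closer to the rotor, while zero-point energy and enthalpy stay harmonic. With it the calculation has a barrier of 19.4 kcal/mol in free energy (low modes after Grimme, 1 atm) above the separated molecules at ωB97M-V/def2-TZVP//B3LYP-D3(BJ)/def2-SVP in the gas phase. The other standard state brings a barrier of 17.4 kcal/mol in free energy (harmonic, 1 M) above the separated molecules at ωB97M-V/def2-TZVP//B3LYP-D3(BJ)/def2-SVP in the gas phase and a barrier of 17.5 kcal/mol in free energy (low modes after Grimme, 1 M) above the separated molecules at ωB97M-V/def2-TZVP//B3LYP-D3(BJ)/def2-SVP in the gas phase.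

So far the zero has been the separated molecules. The complex of the two partners is the other starting point. That zero carries a barrier of 10.5 kcal/mol in electronic energy above the complex of the two partners at ωB97M-V/def2-TZVP//B3LYP-D3(BJ)/def2-SVP in the gas phase. The ladder starts again from there with a barrier of 11.2 kcal/mol in electronic energy with zero-point energy above the complex of the two partners at ωB97M-V/def2-TZVP//B3LYP-D3(BJ)/def2-SVP in the gas phase, and the next rung holds a barrier of 9.8 kcal/mol in enthalpy above the complex of the two partners at ωB97M-V/def2-TZVP//B3LYP-D3(BJ)/def2-SVP in the gas phase. The free-energy rungs are a barrier of 14.2 kcal/mol in free energy (harmonic, 1 atm) above the complex of the two partners at ωB97M-V/def2-TZVP//B3LYP-D3(BJ)/def2-SVP in the gas phase and a barrier of 13.1 kcal/mol in free energy (low modes after Grimme, 1 atm) above the complex of the two partners at ωB97M-V/def2-TZVP//B3LYP-D3(BJ)/def2-SVP in the gas phase.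

Where does the step lead? It has a reaction energy in electronic energy between the minima at the two ends of the path at B3LYP-D3(BJ)/def2-SVP in the gas phase that comes to -42.3 kcal/mol. It also has a reaction energy in electronic energy between the minima at the two ends of the path at ωB97M-V/def2-TZVP//B3LYP-D3(BJ)/def2-SVP in the gas phase that comes to -43.3 kcal/mol.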